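A: Which bonds have to be made and broken in `C/[N:1]=[N+:5](\C)[N-:8]C(=O)C(F)(F)F.C/[CH:4]=[CH:3]/C>>C[N:1]1[N:5](C)[N:8](C(=O)C(F)(F)F)[C@H:3](C)[C@H:4]1C`, and how far does the barrier of this step depend on the kind of calculation behind it?

B: Two bonds have to be made, N1-C4 and N8-C3, and two drawn double bonds give up one bond each: N1-N5 drops to a single bond, and C4-C3 drops to a single bond. The step drawn here, read from left to right, is a 1,3-dipolar cycloaddition of an azimine to an alkene. Take the azimine, `C/[N:1]=[N+:5](\C)[N-:8]C(=O)C(F)(F)F`. Its three nitrogens stand in an open chain, N1, N5, N8, with N5 in the middle. N1 is one end of the chain and bears a methyl group. N5 carries the formal positive charge and a methyl group of its own. N8, the other end, carries the formal negative charge and bears a trifluoroacetyl group, joined through its carbonyl carbon. The alkene, `C/[CH:4]=[CH:3]/C`, has one double bond, between C4 and C3. Each of these two carbons bears one methyl group and one hydrogen, and the two methyl groups are drawn trans across the double bond. The two molecules join end to end: N1, the end with the methyl group, meets C4, and N8, the end with the trifluoroacetyl group, meets C3. In the product, `C[C@@H:4]1[C@@H:3](C)[N:8](C(=O)C(F)(F)F)[N:5](C)[N:1]1C`, the new bonds N1-C4 and N8-C3 close a five-membered ring of N1, N5, N8, C3 and C4. N1 and N5 each bear a methyl group, N8 bears the trifluoroacetyl group, and C3 and C4 each bear a methyl group and a hydrogen; the formal charges are gone.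

Counted from the separated molecules: electronic energies, gas phase, geometries from B3LYP-D3(BJ)/def2-SVP throughout. From B3LYP-D3(BJ)/def2-SVP to B3LYP-D3(BJ)/def2-TZVP this step's barrier goes from 3.9 kcal/mol to 10.7 kcal/mol: by +6.8 kcal/mol. Of its class 154 steps are computed alike: for them that move has a median of +6.4 kcal/mol, and eight of ten lie between +4.5 kcal/mol and +7.8 kcal/mol: this step lies inside that span. The barrier at B3LYP-D3(BJ)/def2-SVP with the class's median added came within 1.9 kcal/mol of the barrier at B3LYP-D3(BJ)/def2-TZVP in eight of ten or more of these steps: allow for as much on a next step of the class. On this step itself 3.9 kcal/mol with the median added gives 10.3 kcal/mol, 0.4 kcal/mol from the 10.7 kcal/mol at B3LYP-D3(BJ)/def2-TZVP: within that allowance.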